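`CC1(C)CC(=O)[N-:7]/[N+:1]1=[CH:5]\C.C[N:8]=[CH2:2]`

Two new bonds, C5-C2 and N7-N8, have to form in `CC1(C)CC(=O)[N-:7]/[N+:1]1=[CH:5]\C.C[N:8]=[CH2:2]>>CC1(C)CC(=O)[N:7]2[N:1]1[C@H:5](C)[CH2:2][N:8]2C`. C5-N1 drops to a single bond and C2-N8 drops to a single bond. The step drawn here, read from left to right, is a 1,3-dipolar cycloaddition of an azomethine imine to an imine. This way round is one of two ways in which these two partners could add; calculation alone does not settle which way such partners take in an experiment. Partner A is `C/[CH:5]=[N+:1]1\[N-:7]C(=O)CC1(C)C`, which bears N1, C5 and N7, and partner B is `[CH2:2]=[N:8]C`, which bears C2 and N8.

Partner A contains a five-membered ring that holds a carbonyl group and a carbon with two methyl groups. Within this ring, N7 is bonded to the carbonyl carbon and N1 to the carbon with the two methyl groups. Formally, N1 is positive and N7 negative. Outside the ring, C5 is double-bonded to N1 and carries one methyl group and one hydrogen. In partner B, C2 is a methylene end and N8 bears a methyl group. C5 meets C2 and N7 meets N8, and the product holds two five-membered rings that share one nitrogen-nitrogen bond.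

Which of the two new bonds has come further at the transition state? Where does that structure lie between the two ends of the path? Which partner gives up electrons? Along the path the bonds change in one stage. The shape of this transition state is exo. The optimised saddle point has C5-C2 at 1.95 Å and N7-N8 at 2.23 Å at the transition state. The path closes with a C5-C2 distance of 1.56 Å at the product end of the path and an N7-N8 distance of 1.38 Å.

The bond orders are of Wiberg's kind, in the IAO basis and the charges are IAO charges, at B3LYP-D3(BJ)/def2-SVP. How far has each new bond come? C5-C2 stands at 56% of its change in bond order at the transition state, and N7-N8 stands at 29% of its change in bond order. At the transition state, C5-C2 is further along than N7-N8. The two drawn double bonds show a C5-N1 bond order of 1.23 at the transition state and a C2-N8 bond order of 1.45. On average the two forming bonds stand at 42% of their change in bond order, and this is a central transition state.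

Turning to the flow of electrons, partner A has given up 0.10 e of charge at the transition state, and partner B has taken up 0.10 e of charge at the transition state. On N7, the calculation has -0.37 e on N7 at the reactant end of the path and -0.26 e on N7 at the transition state.

How high is the climb to this structure? Energies are given in electronic energy at ωB97X-D/def2-SVP//B3LYP-D3(BJ)/def2-SVP in the gas phase and a barrier is counted from the separated molecules, unless something else is named. The calculation places the step at a 15.4 kcal/mol barrier above the separated molecules, in electronic energy at ωB97X-D/def2-SVP//B3LYP-D3(BJ)/def2-SVP in the gas phase. What does it cost to bend each partner into its shape at the saddle point, and what do the bent partners offer in return? For these two questions, the 22.9 kcal/mol of electronic energy to distort partner A, the 14.4 kcal/mol of electronic energy to distort partner B and the electronic interaction energy of -23.4 kcal/mol between them add up to the barrier of 13.9 kcal/mol in electronic energy above the separated molecules at B3LYP-D3(BJ)/def2-SVP in the gas phase. Where does the step end? The path finishes with a reaction energy of -20.4 kcal/mol between the separate, relaxed molecules of the two sides, in electronic energy at ωB97X-D/def2-SVP//B3LYP-D3(BJ)/def2-SVP in the gas phase. For steps of this kind the more reliable ωB97M-V/def2-TZVP puts the reaction energy about 7 kcal/mol higher than ωB97X-D/def2-SVP does, which would make it about -13 kcal/mol for this step. ωB97M-V/def2-TZVP also gives this step a barrier of 20.3 kcal/mol.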